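`N#CC[C:1](CC#N)=[S+:9][O-:6].C[C:4]#[C:7]C(F)F`

Two cyanomethyl groups sit on C1 of the sulfine, while in the alkyne a methyl group sits on C4 and a difluoromethyl group on C7. The reaction as drawn is `N#CC[C:1](CC#N)=[S+:9][O-:6].C[C:4]#[C:7]C(F)F>>C[C:4]1=[C:7](C(F)F)[C:1](CC#N)(CC#N)[S:9][O:6]1`. The step drawn here, read from left to right, is a 1,3-dipolar cycloaddition of a sulfine (a thiocarbonyl oxide) to an alkyne. In `N#CC[C:1](CC#N)=[S+:9][O-:6]`, C1 has three neighbours: the methylene ends of the two cyanomethyl groups, and S9, to which it is drawn with a double bond. S9 carries a formal positive charge and a single bond to O6, which carries a formal negative charge; C1, S9 and O6 make up the dipole. In `C[C:4]#[C:7]C(F)F`, C4 and C7 are the two ends of the triple bond. Two bonds form: C1-C7 joins one end of the dipole to the alkyne carbon with the difluoromethyl group, and O6-C4 joins the other end to the carbon with the methyl group. C1-S9 drops to a single bond, and C7-C4, a triple bond in the alkyne, is drawn as a double bond in the product. The product, `C[C:4]1=[C:7](C(F)F)[C:1](CC#N)(CC#N)[S:9][O:6]1`, carries no formal charges and holds a new five-membered ring of C1, S9, O6, C4 and C7. In that ring C1 is a saturated carbon with four single bonds, S9 has two single bonds, and C4 and C7 are the ends of the double bond. Both barriers are electronic energies in the gas phase, counted from the complex of the two partners, on geometries from B3LYP-D3(BJ)/def2-SVP. At B3LYP-D3(BJ)/def2-SVP this step's barrier is 20.2 kcal/mol, at B3LYP-D3(BJ)/def2-TZVP 25.3 kcal/mol: a move by +5.1 kcal/mol. That move has a median of +4.8 kcal/mol in its class (50 steps computed alike) and runs from +3.8 kcal/mol to +5.7 kcal/mol in eight of ten: this step lies inside that span. For a next step computed alike expect the barrier at B3LYP-D3(BJ)/def2-TZVP within 1.0 kcal/mol of its barrier at B3LYP-D3(BJ)/def2-SVP plus the class's median: in the class itself that held for eight of ten or more of the steps. If nothing is added, this step's barrier at B3LYP-D3(BJ)/def2-SVP is 5.1 kcal/mol off the one at B3LYP-D3(BJ)/def2-TZVP; once the median is added the distance is 0.3 kcal/mol (the sum: 25.0 kcal/mol): within the allowance. This step is one of the 50 steps counted.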